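`C[C:1]1=[C:9](N)[NH:8][C:7]1=O`

Student: When this small lactam ring opens, where along the way does N8-C7 let go, and how high is the hill?

Tutor: Start with what the drawing tells you. The reactant `C[C:1]1=[C:9](N)[NH:8][C:7]1=O` is a ring of four atoms. C1 carries a methyl group and is drawn with a double bond to C9. C9 carries an amino group outside the ring and is bonded to N8, which bears one hydrogen. N8 is bonded to C7, the carbonyl carbon, and C7 closes the ring back to C1. In the product `C[C:1](=[C:7]=O)[C:9](=[NH2+])[NH-:8]` the ring is gone. N8-C7 breaks, and that is the only bond that is cut. C7-C1 rises to a double bond, so C7 now has a double bond on either side. C9-C1 drops to a single bond. C9 keeps both of its nitrogen atoms, its bond to the exocyclic one rises to a double bond, and the drawing puts a negative formal charge on N8 and a positive one on the exocyclic nitrogen. At the transition state the reacting atoms C1, C9, N8 and C7 form a ring of four atoms.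

What would one say from the structures alone? A forecaster reasoned that cutting an amide bond should cost a great deal of energy. It thought the product, with its separated charges left unscreened and its cumulated double bonds, would lie high in energy. The forecaster concluded that the barrier should therefore be large and that the transition state should be late. The forecaster also argued that the path should run in one stage, since it pictured no second bond event that could separate from the cleavage.

Now walk along the computed path. Two conventions come ahead of the numbers: by bond order is meant the Wiberg bond order in the IAO basis, and unless something else is named, an energy here is an electronic energy at B3LYP-D3(BJ)/def2-SVP in the gas phase, and a barrier is counted from the minimum at the reactant end of the path.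

Keep your eye on the distance between N8 and the carbonyl carbon at the top of the hill: 48% into the stretch of the path in which the bonds change, the electronic energy at B3LYP-D3(BJ)/def2-SVP in the gas phase stands at 7.2 kcal/mol above the minimum at the reactant end of the path; N8-C7 is 1.94 Å long (bond order 0.44). That is the place of the saddle point itself, for the transition state lies at 48% of the stretch of the path in which the bonds change. On its position, the blind forecast that the transition state would be late does not hold: judged by how far the bond changes have come, the transition state is central.

The height of the hill is next. The path's own level yields a barrier in electronic energy above the minimum at the reactant end of the path at B3LYP-D3(BJ)/def2-SVP in the gas phase that comes to 7.2 kcal/mol. Single-point energies on the same geometries lead to a barrier in electronic energy above the minimum at the reactant end of the path at ωB97M-V/def2-TZVP//B3LYP-D3(BJ)/def2-SVP in the gas phase that comes to 9.6 kcal/mol. The blind forecast of 35.0 kcal/mol for the barrier in electronic energy above the minimum at the reactant end of the path at B3LYP-D3(BJ)/def2-SVP in the gas phase came out 27.8 kcal/mol too high.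

Beyond the summit, look once more at the same pair of atoms and at the energy: 76% into the stretch of the path in which the bonds change, the electronic energy at B3LYP-D3(BJ)/def2-SVP in the gas phase stands at 3.8 kcal/mol above the minimum at the reactant end of the path; N8-C7 is 2.19 Å long (bond order 0.20).

What remains is the question whether anything interrupts the run from one end to the other. As to the form of the path, the blind forecast that the path would run in one stage holds: the path has a single stage.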